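`O=[C:9](COc1ccc(NC(C(Nc2ccc(cc2)C)=O)=O)cc1F)[O-:1].[CH3:6][Cl:2]`

Student: I keep seeing different barriers quoted for one saddle point, so which number is the barrier of this step?

Tutor: Look at the bonds O1-C6 and C6-Cl2 in the reaction as drawn: `O=[C:9](COc1ccc(NC(C(Nc2ccc(cc2)C)=O)=O)cc1F)[O-:1].[CH3:6][Cl:2]>>c1cc(cc(F)c1OC[C:9]([O:1][CH3:6])=O)NC(C(Nc1ccc(C)cc1)=O)=O.[Cl-:2]`. O1-C6 forms and C6-Cl2 breaks. In the reactants O1 carries the formal negative charge of the carboxylate on C9, and C6 is the methyl carbon bonded to Cl2. In the products O1 is bonded to both C9 and C6, and Cl2 stands alone as chloride. The step is a displacement of halide from an alkyl halide by a carboxylate.

Three things are open. How high is the saddle point? Does that height change from one kind of energy to the next? And does it change with the place where the count begins? All the numbers that follow describe one saddle point.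

For a height we need a convention: counting starts at the isolated molecules, in gas-phase electronic energy, unless said otherwise. A neural network potential named OrbMol v2 yielded both geometries and energies. The calculation gives the step a barrier of 6.9 kcal/mol above the isolated molecules, in electronic energy. The path was followed from a single starting conformer.

Free energy is the next kind of energy to look at, and here the low modes enter. In the treatment after Grimme, each vibration's entropy lies between that of a harmonic oscillator and that of a free rotor, the softer the vibration the closer to the rotor, while zero-point energy and enthalpy stay harmonic. Free energy (298 K, 1 atm, Grimme's treatment of low modes) in place of electronic energy lifts the barrier from the isolated molecules by 11.3 kcal/mol. That places the step at a barrier of 18.2 kcal/mol above the isolated molecules, in free energy.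

Now the zero. With two partners, the substrate and the chloromethane, a count can begin at the isolated molecules or at the pair they form. Counting from the complex of the two partners instead of the separate molecules puts 10.7 kcal/mol on the electronic barrier. The computed saddle point then sits at a barrier of 17.6 kcal/mol above the complex of the two partners, in electronic energy. Beside it stands a barrier of 18.9 kcal/mol above the two partners' complex, in free energy. The potential imitates ωB97M-V/def2-TZVPD.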